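The forecaster's first thought on seeing `CC[N+:8](=[CH2:4])[O-:6].c1cc(C[C:5]#[CH:7])co1>>CC[N:8]1[CH2:4][C:5](Cc2ccoc2)=[CH:7][O:6]1` was of the kind of step that would close this ring. The step drawn here, read from left to right, is a 1,3-dipolar cycloaddition of a nitrone to an alkyne. Partner A is `[CH2:4]=[N+:8]([O-:6])CC`, which bears C4, O6 and N8, and partner B is `[CH:7]#[C:5]Cc1ccoc1`, which bears C5 and C7.

The drawing settles a good deal. The product has a five-membered ring. C4 bonds to C5 and O6 bonds to C7, so two new bonds form, and C4-N8 drops to a single bond and C5-C7 to a double bond. C5 carries the furylmethyl group, C7 carries a hydrogen and N8 carries an ethyl group. Three things remain to be known: how long the forming bonds are at the saddle point, how far the step has come there, and how high the barrier is.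

The forecaster reasoned that the furylmethyl group was a saturated spacer. It thought that this group would neither activate the triple bond nor conjugate with it. It argued that the alkyne pi system would be less polarizable than that of an alkene. The forecaster judged that the barrier should be higher than in the alkene case. The forecaster expected the two forming bonds to be of similar length. It reasoned that C4-C5 would form somewhat more tightly than O6-C7 since it mistook C4 for the more nucleophilic end, which in a nitrone is the oxygen. It judged that the transition state would be central on account of a moderate heat of reaction.

Is there a saddle point between the two sides? The optimised structure has a single imaginary frequency of 433i cm-1, and along the path the bonds change in one stage.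

How long is the carbon-carbon contact there? The structure has a C4-C5 distance of 2.15 Å at the transition state. The forecast of 2.20 Å for C4-C5 came out 0.05 Å too long, which counts as a hit. The oxygen end needs the same check, and there the structure has an O6-C7 distance of 2.11 Å. The forecast of 2.30 Å for O6-C7 came out 0.19 Å too long. For scale, the path ends with a C4-C5 distance of 1.51 Å at the product end of the path and an O6-C7 distance of 1.36 Å.

How far has the bonding come? A distance needs a bond order beside it, and here by bond order is meant the Wiberg bond order in the IAO basis, by charge the IAO charge, at B3LYP-D3(BJ)/def2-SVP. The saddle point carries a C4-C5 bond order of 0.36 at the transition state and an O6-C7 bond order of 0.33. On average the two forming bonds stand at 33% of their change in bond order. The blind forecast that the transition state would be central does not hold: the saddle point is early.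

That leaves the energies, and what follows is enthalpy at ωB97M-V/def2-TZVP on geometries from B3LYP-D3(BJ)/def2-SVP in the gas phase, with each barrier counted from the separated molecules, wherever nothing else is named. Where do the two sides lie relative to each other? The calculation assigns them a -47.0 kcal/mol reaction energy between the separate, relaxed molecules of the two sides, in enthalpy at ωB97M-V/def2-TZVP//B3LYP-D3(BJ)/def2-SVP in the gas phase.

What does the climb consist of? Split by partner, the 12.3 kcal/mol of electronic energy to distort partner A, the 10.9 kcal/mol of electronic energy to distort partner B and the electronic interaction energy of -15.1 kcal/mol between them add up to the barrier of 8.1 kcal/mol in electronic energy above the separated molecules at B3LYP-D3(BJ)/def2-SVP in the gas phase.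

How high is the climb in enthalpy, and how much does it depend on the functional? In the computed energies, on the geometries optimised at B3LYP-D3(BJ)/def2-SVP, the saddle point's and those of the minima on both sides, the barrier in enthalpy above the separated molecules in the gas phase comes to 8.9 kcal/mol at B3LYP-D3(BJ)/def2-SVP, 11.0 kcal/mol at M06-2X/6-31G(d), 11.9 kcal/mol at PBE0-D3(BJ)/def2-TZVP, 14.4 kcal/mol at ωB97X-D/6-311+G(d,p) and 14.6 kcal/mol at ωB97M-V/def2-TZVP. The blind forecast of 20.0 kcal/mol for the barrier in enthalpy above the separated molecules at ωB97M-V/def2-TZVP//B3LYP-D3(BJ)/def2-SVP in the gas phase came out 5.4 kcal/mol too high.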